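Picture what the forecaster had on the desk: two drawn molecules, the product, the list of bonds that change, and the question. What was missing? Every calculated number. Let us start where it started, with the structures. The reaction is `COC/[CH:4]=[CH:2]/[CH:6]=[CH2:5].O=C[C:9](Br)=[CH2:7]>>COC[C@H:4]1[CH:2]=[CH:6][CH2:5][CH2:7][C@@:9]1(Br)C=O`, and partner A is `[CH2:5]=[CH:6]/[CH:2]=[CH:4]/COC`, which bears C2, C4, C5 and C6, and partner B is `[CH2:7]=[C:9](Br)C=O`, which bears C7 and C9. Read the labels with me. C4 carries the methoxymethyl group and C5 is the open methylene end of the same four-carbon chain. C9 bears both the bromine and the aldehyde group, and C7 is a plain methylene carbon. C5-C7 forms and C4-C9 forms, so a six-membered carbon ring closes, and C9 ends up with four non-hydrogen neighbours.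

How did the reasoning go from there? The forecaster reasoned that the aldehyde group would pull electron density out of its alkene and make C7 the accepting carbon. It thought the bromine would add some further pull. The methoxymethyl group was thought to be only a weak donor through its saturated carbon. The forecaster argued that the two unsubstituted ends should have the best orbital match and should approach closely. The link between the two substituted carbons was expected to trail, with a distance clearly longer than the other. On the height of the barrier, the forecaster judged that the aldehyde group and the bromine should keep it moderate, but that building a quaternary carbon beside the methoxymethyl group would cost something back. With one forming bond still long and the ring unfinished, the forecaster concluded that the saddle point would be early.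

Now to the calculation, geometry first. The reacting atoms form a ring of six atoms at the saddle point, in an endo arrangement with the aldehyde carbonyl group s-cis to the C7-C9 double bond, and the optimised structure has a single imaginary frequency of 468i cm-1. What does the bond between the two methylene ends look like there? You find C5-C7 measuring 1.99 Å at the transition state. The forecast of 2.15 Å for C5-C7 was 0.16 Å too long. And the other one, between the substituted carbons? The same structure shows C4-C9 measuring 2.84 Å. On this second distance, the forecast of 2.45 Å for C4-C9 was 0.39 Å too short. The motion along the imaginary mode can be split between the two stretches: of the stretching of the two forming bonds in the imaginary mode, C5-C7 makes up 94%.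

Distances are one way to look at a bond; bond orders are another. A word on definitions: charges are IAO charges and bond orders are Wiberg bond orders in the IAO basis, at B3LYP-D3(BJ)/def2-SVP. By that count, the bond order of C5-C7 at the transition state, 0.50, is larger than that of C4-C9, 0.14. How far along is the pair? In the calculation, the two forming bonds have made 31% of their change in bond order on average at the transition state. As to where the saddle point lies on the path, the blind forecast that the transition state would be early holds: the saddle point is early.

You can also ask which way the electrons go. For the frontier orbitals, the gap from the HOMO of partner A to the LUMO of partner B at B3LYP-D3(BJ)/def2-SVP, 3.9 eV, is smaller than the gap from the HOMO of partner B to the LUMO of partner A at B3LYP-D3(BJ)/def2-SVP, 6.6 eV. At the saddle point partner A has given up 0.21 e of charge at the transition state.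

That leaves the energy, and before any energy you need the convention: unless something else is named, an energy here is an electronic energy at ωB97M-V/def2-TZVP on geometries from B3LYP-D3(BJ)/def2-SVP in the gas phase, and a barrier is counted from the separated molecules. What does it cost to bend each molecule into its shape at the saddle point, and what comes back? At the geometry level, the 14.5 kcal/mol of electronic energy to distort partner A, the 9.9 kcal/mol of electronic energy to distort partner B and the electronic interaction energy of -20.0 kcal/mol between them add up to the barrier of 4.4 kcal/mol in electronic energy above the separated molecules at B3LYP-D3(BJ)/def2-SVP in the gas phase. Does the functional matter for the height? Other functionals on the same geometry give, for example, a 16.1 kcal/mol barrier in electronic energy above the separated molecules at B3LYP/6-31G(d)//B3LYP-D3(BJ)/def2-SVP in the gas phase and an 8.0 kcal/mol barrier in electronic energy above the separated molecules at M06-2X/6-31G(d)//B3LYP-D3(BJ)/def2-SVP in the gas phase. Beyond the saddle point lies the product, with a -49.7 kcal/mol reaction energy in electronic energy between the separate, relaxed molecules of the two sides at ωB97M-V/def2-TZVP//B3LYP-D3(BJ)/def2-SVP in the gas phase. The number that was asked for comes at the end: the climb comes out as a 13.6 kcal/mol barrier in electronic energy above the separated molecules at ωB97M-V/def2-TZVP//B3LYP-D3(BJ)/def2-SVP in the gas phase. Set against it, the blind forecast of 16.0 kcal/mol for the barrier in electronic energy above the separated molecules at ωB97M-V/def2-TZVP//B3LYP-D3(BJ)/def2-SVP in the gas phase was 2.4 kcal/mol too high.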